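On seeing `Brc1c2c(cc([c:4]1[O-:7])CCC)OCC2.c1c(F)ccc(c1)[CH2:5][Br:1]>>CCCc1[c:4]([O:7][CH2:5]c2ccc(cc2)F)c(Br)c2CCOc2c1.[Br-:1]` the forecaster pictured O7 attacking C5 from the rear as bromide left.

What do the structures show? The change drawn is an SN2 attack on an alkyl halide by an aryloxide. The substrate is `c12CCOc2cc([c:4]([O-:7])c1Br)CCC` and the fluorobenzyl bromide is `Fc1ccc([CH2:5][Br:1])cc1`. O7 sits on C4, and the two ring carbons beside C4 carry a propyl group and a bromine. A five-membered ring containing an oxygen is fused to the same benzene ring. O7-C5 forms and C5-Br1 breaks.

How high should the barrier be? The forecaster reasoned that the charge on O7 would be spread into the ring. It reasoned that the neighbouring bromine would ease that charge further. The forecaster judged O7 to be a moderate nucleophile, weaker than a simple alkoxide. The benzylic position should lower the barrier because the ring would conjugate with the developing p-type orbital at C5. The para fluorine should matter little. Bromide should be a good leaving group. The forecaster concluded that these effects would fix its figure for the barrier.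

How long should the two changing bonds be at the transition state? The forecaster assumed that a benzylic carbon would give a transition state with both bonds long. C5-Br1 should be stretched beyond its usual length. O7-C5 should remain well beyond its final length.

Now the calculation. The source of both energies and geometries is the neural network potential OrbMol v2. Values are gas-phase electronic energy, measured from the two partners' complex, where nothing else is named.

What does the reaction have to climb? The two partners face an 11.1 kcal/mol barrier. The blind forecast of 12.0 kcal/mol for the barrier lies 0.9 kcal/mol over the calculated value. The path began from a single starting conformer.

What does the saddle point look like? Charges and Wiberg bond orders stem from GFN2-xTB. The optimised structure has O7-C5 with a bond order of 0.26 in the transition state, next to C5-Br1 with a bond order of 0.48. Beside these stands C4-O7 with a bond order of 1.32. The angle at the central carbon appears as O7-C5-Br1 at 165° at the transition state.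

Where has the charge gone? The substrate has given up charge at the transition state, and the fluorobenzyl bromide has taken up charge at the saddle point.

Which lengths belong to the breaking bond? The reactant side shows C5-Br1 at 1.99 Å in the path's first minimum, and the saddle point shows C5-Br1 at 2.47 Å at the saddle. The guess of 2.36 Å for C5-Br1 is 0.11 Å shorter than the calculated value.

Which belong to the forming bond? The product holds an O7-C5 distance of 1.45 Å at the product end. The computed saddle point has an O7-C5 separation of 2.11 Å in the transition structure. The guess of 2.03 Å for O7-C5 is 0.08 Å shorter than the calculated value. The potential imitates ωB97M-V/def2-TZVPD.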